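I start with the drawing. `O=[C:1]1[C@H:8]2[CH:5]=[C:6](C(F)(F)F)[C@@H:10]([O:2]1)[C:3](c1ccco1)=[CH:9]2` has two bridgeheads, C8 and C10. Three bridges of two atoms each join them: C5 and C6, C9 and C3, C1 and O2. C10 carries O2. C8 carries the carbonyl carbon C1. The trifluoromethyl group stands on C6 and the furan ring stands on C3. C6 and C3 are both bonded to C10, so both substituents flank the bridgehead that holds the oxygen. C5 and C9, the neighbours of C8, each carry one hydrogen. C8 and C10 carry one hydrogen each as well.

The step drawn here, read from left to right, is a retro-Diels-Alder loss of carbon dioxide from the bicyclic adduct of a 2-pyrone and an alkyne.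

Now I read off what has to change. Two bonds break: C8-C1 and C10-O2. O2-C1 rises to a double bond in the departing molecule. A ring of six carbons is already there in the drawing, joined in the sequence C3, C9, C8, C5, C6, C10. C5-C6 and C9-C3 are its two double bonds as drawn. That ring stays behind as the ring of `FC(F)(F)c1cccc(-c2ccco2)c1`, and it keeps both substituents and all four hydrogens.

So two questions are open. How high is the saddle point between these structures? And how much does that height depend on the level I use? The saddle point and the minima on both sides were optimised at B3LYP-D3(BJ)/def2-SVP, in the gas phase. Every other level here is a single point on those geometries. Unless something else is named, an energy here is an electronic energy at B3LYP-D3(BJ)/def2-SVP in the gas phase, and a barrier is counted from the reactant at its lowest located minimum.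

I take the shifts one level at a time. Going from B3LYP-D3(BJ)/def2-SVP to B3LYP/6-31G(d)//B3LYP-D3(BJ)/def2-SVP, in electronic energy in the gas phase, moves the barrier, counted from the reactant at its lowest located minimum, by 0.6 kcal/mol, which counts as about the same. Next I turn to a second level. Going from B3LYP-D3(BJ)/def2-SVP to PBE0-D3(BJ)/def2-TZVP//B3LYP-D3(BJ)/def2-SVP, in electronic energy in the gas phase, raises the barrier, counted from the reactant at its lowest located minimum, by 2.2 kcal/mol. The third level on my way comes now. Going from B3LYP-D3(BJ)/def2-SVP to ωB97M-V/def2-TZVP//B3LYP-D3(BJ)/def2-SVP, in electronic energy in the gas phase, raises the barrier, counted from the reactant at its lowest located minimum, by 4.3 kcal/mol.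

With the shifts settled, I write down the heights themselves, starting from the geometry's own level and keeping the same sequence. On the geometries optimised at B3LYP-D3(BJ)/def2-SVP, the saddle point's and those of the minima on both sides, the barrier in electronic energy above the reactant at its lowest located minimum in the gas phase comes to 16.4 kcal/mol at B3LYP-D3(BJ)/def2-SVP, 15.8 kcal/mol at B3LYP/6-31G(d), 18.6 kcal/mol at PBE0-D3(BJ)/def2-TZVP and 20.8 kcal/mol at ωB97M-V/def2-TZVP.

One question remains: what does the whole step come to, from the bicyclic reactant to carbon dioxide and `FC(F)(F)c1cccc(-c2ccco2)c1`? I keep the same sequence of levels again. The step comes out with a reaction energy of -47.2 kcal/mol in electronic energy between the separate, relaxed molecules of the two sides at B3LYP-D3(BJ)/def2-SVP in the gas phase. Beside it stands a reaction energy of -51.5 kcal/mol in electronic energy between the separate, relaxed molecules of the two sides at B3LYP/6-31G(d)//B3LYP-D3(BJ)/def2-SVP in the gas phase. Then comes a reaction energy of -43.9 kcal/mol in electronic energy between the separate, relaxed molecules of the two sides at PBE0-D3(BJ)/def2-TZVP//B3LYP-D3(BJ)/def2-SVP in the gas phase. The series ends with a reaction energy of -44.2 kcal/mol in electronic energy between the separate, relaxed molecules of the two sides at ωB97M-V/def2-TZVP//B3LYP-D3(BJ)/def2-SVP in the gas phase.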